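The bonds that have to change can be read straight from `CC[S@@:5](=O)[O:9][CH2:3][C:2]#[C:4]c1cccc(C(F)(F)F)c1>>CC[S:5](=O)(=[O:9])[C:4](c1cccc(C(F)(F)F)c1)=[C:2]=[CH2:3]`: C4-S5 forms, and C3-O9 breaks. Look at what each atom carries on the left. S5 holds the ethyl group, one oxygen by a double bond, and O9, which links it to the methylene carbon C3. C3 is joined to C2, and C2 is triple-bonded to C4, the carbon that carries the benzene ring with its trifluoromethyl group. On the right, S5 is bonded to C4 and keeps O9, now as a second double-bonded oxygen. C2-C3 rises to a double bond, and C4-C2, triple on the left, is double on the right. The step drawn here, read from left to right, is a [2,3] rearrangement of a propargyl sulfinate to an allenyl sulfone.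

The saddle point and the minima on both sides were optimised at B3LYP-D3(BJ)/def2-SVP in gas phase; the other levels here are single points on those geometries. At that saddle point the reacting atoms S5, O9, C3, C2 and C4 form a ring of five atoms. For anyone planning to make this sulfone, two questions are open. What does it cost to reach that saddle point, and how far does the cost differ from one level to the next? And what separates the two ends of the step?

Unless something else is named, barriers are counted from the reactant at its lowest located minimum and given in electronic energy, in the gas phase, at B3LYP-D3(BJ)/def2-SVP. Starting with the level of the geometry, the calculation gives a barrier of 32.9 kcal/mol at B3LYP-D3(BJ)/def2-SVP in the gas phase, in electronic energy, above the reactant at its lowest located minimum. For the whole step it has a 1.1 kcal/mol reaction energy at B3LYP-D3(BJ)/def2-SVP in the gas phase, in electronic energy, between the reactant and the product, each at its lowest located minimum.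

The first single point on those structures comes to a barrier of 34.8 kcal/mol at M06-2X/6-31G(d)//B3LYP-D3(BJ)/def2-SVP in the gas phase, in electronic energy, above the reactant at its lowest located minimum. Across the whole step it yields a 0.8 kcal/mol reaction energy at M06-2X/6-31G(d)//B3LYP-D3(BJ)/def2-SVP in the gas phase, in electronic energy, between the reactant and the product, each at its lowest located minimum. Set against B3LYP-D3(BJ)/def2-SVP, M06-2X/6-31G(d)//B3LYP-D3(BJ)/def2-SVP raises the barrier, counted from the reactant at its lowest located minimum, by 1.9 kcal/mol; both barriers are in electronic energy in the gas phase.

The second single point comes to a barrier of 27.7 kcal/mol at ωB97X-D/def2-TZVP//B3LYP-D3(BJ)/def2-SVP in the gas phase, in electronic energy, above the reactant at its lowest located minimum. Across the whole step it yields a -12.8 kcal/mol reaction energy at ωB97X-D/def2-TZVP//B3LYP-D3(BJ)/def2-SVP in the gas phase, in electronic energy, between the reactant and the product, each at its lowest located minimum. Set against B3LYP-D3(BJ)/def2-SVP, ωB97X-D/def2-TZVP//B3LYP-D3(BJ)/def2-SVP lowers the barrier, counted from the reactant at its lowest located minimum, by 5.2 kcal/mol; both barriers are in electronic energy in the gas phase.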